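All the forecaster had to go on was the drawing, the list of bonds that change, the method and the medium; it saw no number from any calculation. The step as drawn is `C[C:3]1=[C:7](F)[CH2:2][C:9](=O)[O:4][CH2:5]1>>C[C:3]([C:7](F)=[CH2:2])=[CH2:5].O=[C:9]=[O:4]`. As drawn, from left to right, this step is a retro-hetero-Diels-Alder loss of carbon dioxide from a 3,6-dihydro-2-pyranone to a diene.

Walk round the ring on the left and there are six atoms: C3, C7, C2, C9, O4 and C5. C3 carries a methyl group and C7 carries a fluorine, and these two carbons share the one carbon-carbon double bond of the ring. C2 is a methylene between C7 and the carbonyl carbon C9. C5 is a methylene between O4 and C3. Two ring bonds break, C2-C9 and C5-O4. That frees C9 with both of its oxygens as carbon dioxide, `O=[C:9]=[O:4]`, and O4-C9 gains double-bond character. The four remaining ring carbons, still carrying the methyl group and the fluorine, end up in the diene `[CH2:5]=[C:3](C)[C:7](=[CH2:2])F`. C2-C7 rises to a double bond, C3-C5 rises to a double bond, and C7-C3 drops to a single bond.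

The forecaster pictured both ring bonds stretching through one cyclic transition state. The forecaster judged the diene-forming partner a poor one and expected a barrier to match. The forecaster reasoned that the two bonds would stretch unequally. The carbon-oxygen bond C5-O4 was thought to be polar. Its rupture should be helped by the lone pairs on O4 and by the carbonyl on C9 taking up negative character. The other ring bond should need more elongation before it was committed to breaking. The forecaster assumed that both bonds would have to stretch substantially before cyclic delocalization set in. The forecaster concluded that the transition state would be late.

How hard is this step to push? First a word on the accounting: barriers are counted from the minimum at the reactant end of the path; unless something else is named they are given in electronic energy, in the gas phase, at PBE0-D3(BJ)/def2-TZVP//B3LYP-D3(BJ)/def2-SVP. The calculation arrives at a barrier in electronic energy above the minimum at the reactant end of the path at PBE0-D3(BJ)/def2-TZVP//B3LYP-D3(BJ)/def2-SVP in the gas phase that comes to 41.3 kcal/mol. The blind forecast of 41.0 kcal/mol for the barrier in electronic energy above the minimum at the reactant end of the path at PBE0-D3(BJ)/def2-TZVP//B3LYP-D3(BJ)/def2-SVP in the gas phase lies 0.3 kcal/mol under the calculated value and counts as a hit. Next comes a reaction energy of 5.0 kcal/mol in electronic energy between the minima at the two ends of the path at PBE0-D3(BJ)/def2-TZVP//B3LYP-D3(BJ)/def2-SVP in the gas phase.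

Now the two bonds that go. On the carbon-carbon side the path takes in C2-C9 measuring 1.52 Å at the reactant end of the path and then C2-C9 measuring 1.75 Å at the transition state. The forecast of 2.30 Å for C2-C9 is 0.55 Å longer than the calculated value. On the carbon-oxygen side the optimised structures have C5-O4 measuring 1.43 Å at the reactant end of the path and then C5-O4 measuring 2.19 Å at the transition state. The forecast of 2.05 Å for C5-O4 is 0.14 Å shorter than the calculated value and counts as a hit.

Distances alone leave the electrons out of the story, and two other yardsticks bring them in. The bond orders are of Wiberg's kind, in the IAO basis and the charges are IAO charges, at B3LYP-D3(BJ)/def2-SVP. The two bonds on their way out have a bond order of 0.64 for C2-C9 at the transition state and a bond order of 0.28 for C5-O4. The three bonds of the carbon chain come in at a bond order of 1.25 for C2-C7, a bond order of 1.49 for C3-C5 and a bond order of 1.33 for C7-C3. Toward its departing oxygen, C9 has a bond order of 1.50 for O4-C9.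

What remains is the overall look of the path. The path has a single stage, with a synchronicity of 0.64 at the transition state. C2-C9 has made 33% of its change in bond order at the transition state, and C5-O4 has made 70% of its change in bond order. On average the two breaking bonds stand at 52% of their change in bond order. The blind forecast that the transition state would be late does not hold: the saddle point is central.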